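`C[C:6]1=[CH:7][CH:2]=[CH:8]C1.O=C[C:3](F)=[CH2:1]`

When the group on C6 of one cycloaddition is varied across four members, how high is the barrier, and which other quantity changes from member to member along with it?

All four members run the same reaction, written here for the methyl member as `C[C:6]1=[CH:7][CH:2]=[CH:8]C1.O=C[C:3](F)=[CH2:1]>>C[C@:6]12C[C@H:8]([CH:2]=[CH:7]1)[C@:3](F)(C=O)[CH2:1]2`. The diene `C[C:6]1=[CH:7][CH:2]=[CH:8]C1` meets the aldehyde `[CH2:1]=[C:3](F)C=O`, the same molecule in every member, and the product is the bicyclic `C[C@@:6]12[CH:7]=[CH:2][C@@H:8](C1)[C@:3](F)(C=O)[CH2:1]2`. Two bonds form, C6-C1 and C8-C3, and no bond breaks. Within the diene ring, C7-C2 rises to a double bond, while C6-C7 and C2-C8 drop to single bonds. In the other partner, C1-C3 drops to a single bond. Each product holds a new six-membered ring of C6, C7, C2, C8, C3 and C1, spanned by the methylene carbon of the old five-membered ring. At the transition state the reacting atoms form a ring of six atoms in each member, and the atom labels are shared by all four.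

What differs sits on one atom. C6 is one end of the diene unit and takes up the new bond C6-C1, and the varied group is bonded directly to this reacting atom. In each product that group stands on a bridgehead carbon. Beside the methyl member, the ethyl member uses `CC[C:6]1=[CH:7][CH:2]=[CH:8]C1`, the chloro member `Cl[C:6]1=[CH:7][CH:2]=[CH:8]C1` and the methoxy member `CO[C:6]1=[CH:7][CH:2]=[CH:8]C1`. By the atom bonded to C6, the members fall into two pairs: methyl and ethyl attach through carbon, while chloro attaches through chlorine and methoxy through oxygen. The two new bonds also differ as drawn. C6-C1 joins the substituted end of the diene to the methylene end of the aldehyde partner, and C8-C3 joins the diene end that bears hydrogen to the carbon that bears fluorine and the aldehyde group. Does the barrier differ between these pairs, or within them?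

The energies come next, and barriers are counted from the separated molecules; unless something else is named they are given in electronic energy, in the gas phase, at ωB97M-V/def2-TZVP//B3LYP-D3(BJ)/def2-SVP. Each member's transition state is the endo one; the exo paths are not compared here. In the pair bonded through carbon, the barrier in electronic energy above the separated molecules at ωB97M-V/def2-TZVP//B3LYP-D3(BJ)/def2-SVP in the gas phase for the methyl member, 12.8 kcal/mol, and that for the ethyl member, 12.8 kcal/mol, are about the same. In the pair bonded through chlorine and oxygen, the barrier in electronic energy above the separated molecules at ωB97M-V/def2-TZVP//B3LYP-D3(BJ)/def2-SVP in the gas phase for the chloro member, 13.7 kcal/mol, and that for the methoxy member, 13.9 kcal/mol, are about the same. The four barriers span a range of 1.1 kcal/mol between the lowest and the highest value of the barrier in electronic energy above the separated molecules at ωB97M-V/def2-TZVP//B3LYP-D3(BJ)/def2-SVP in the gas phase in the series.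

Does the reaction energy change from member to member along with the barrier? In rising order of the reaction energy in electronic energy between the separate, relaxed molecules of the two sides at ωB97M-V/def2-TZVP//B3LYP-D3(BJ)/def2-SVP in the gas phase: the chloro member, -32.9 kcal/mol, and the ethyl member, -31.9 kcal/mol, and the methyl member, -31.9 kcal/mol, about the same; the methoxy member, -28.9 kcal/mol.

The next place to look is the transition state itself, where the two new bonds are forming. By bond order is meant the Wiberg bond order in the IAO basis, at B3LYP-D3(BJ)/def2-SVP. The transition state is early in all four members. On average the two forming bonds stand at 37% of their change in bond order at the transition state of the methyl member, and on average the two forming bonds stand at 37% of their change in bond order at the transition state of the ethyl member. Turning to the other pair, on average the two forming bonds stand at 37% of their change in bond order at the transition state of the chloro member, and on average the two forming bonds stand at 39% of their change in bond order at the transition state of the methoxy member.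

Which of the two new bonds has come further in each member? C6-C1 is further along than C8-C3 at the transition state of the methyl member, and at the transition state of the ethyl member, C8-C3 is less advanced than C6-C1. C6-C1 is further along than C8-C3 at the transition state of the chloro member. The geometry speaks next, and C6-C1 at the transition state of the methoxy member, 2.05 Å, is shorter than C8-C3, 2.33 Å.

How long is C8-C3 from member to member? In rising order of the length of C8-C3 at the transition state: the methoxy member, 2.33 Å; the chloro member, 2.43 Å, and the methyl member, 2.43 Å, and the ethyl member, 2.44 Å, about the same.

How evenly do the two bonds change in each member? In rising order of the synchronicity at the transition state: the ethyl member, 0.68, and the methyl member, 0.69, and the chloro member, 0.70, about the same; the methoxy member, 0.77.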